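Seeing the structures, the forecaster thought first of the nitrogen beside the acyl group. Its lone pair should be shared with the carbonyl of the four-membered lactam and with the fused benzene ring, so it would give little to the acyl group. The forecaster concluded that this carbonyl would be a stronger acceptor than that of an ordinary amide.

The reaction as drawn is `N1(C(/[CH:2]=[CH:1]/c2ccc(cc2)-c2ccccc2)=O)C(c2c1cccc2)=O.[CH:3]1[CH:7]=[CH:8]C[CH:6]=1>>c1c2c(ccc1)C(N2C(=O)[C@H:2]1[C@H:1](c2ccc(cc2)-c2ccccc2)[C@H:8]2C[C@@H:6]1[CH:3]=[CH:7]2)=O`. This is a Diels-Alder reaction.

The substrate carries the biphenyl group on C1 and the acyl group on C2, and that acyl group is attached through the nitrogen of a four-membered ring fused to a benzene ring. The cyclopentadiene offers its ring carbons C8 and C6 to the alkene. Two bonds form, C1-C8 and C2-C6. In the product C2-C1 is a single bond, C8-C7 and C3-C6 are single bonds, and C7-C3 is a double bond.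

The forecaster reasoned that the acceptor would polarise the alkene, and that C1 would be the electrophilic terminus with the larger coefficient in the lowest empty orbital. The forecaster judged that the biphenyl group on C1 would leave this polarisation in place. The cyclopentadiene should therefore bond further through C1-C8, and C2-C6 should be the longer contact at the transition state.

For the barrier, the forecaster reasoned from cyclopentadiene with a simple acrylic acceptor as a reference. The aryl group should raise the barrier, since the conjugation between the alkene and the ring would be partly lost. The stronger acyl acceptor should lower it, and contact between the large aromatic surface and the diene should help as well. The forecaster concluded that these effects would largely offset each other, and it expected a slight net increase.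

The neural network potential OrbMol v2 supplied both geometries and energies. The potential was built to copy ωB97M-V/def2-TZVPD. A small network trained on like steps at the potential's target DFT level corrected geometries and energies alike. In what follows, the scale is gas-phase electronic energy, from the separate molecules.

For this step the calculation arrives at a barrier that comes to 12.1 kcal/mol. The blind forecast of 11.0 kcal/mol for the barrier ended up 1.1 kcal/mol too low. The step as a whole carries a reaction energy that comes to -27.0 kcal/mol, between the separate, relaxed molecules of both sides. The barrier comes from one initial conformer.

The structure of the saddle point comes next. The charges and the Wiberg bond orders come from GFN2-xTB. The two forming bonds appear there with a bond order of 0.34 for C1-C8 in the transition structure and a bond order of 0.28 for C2-C6. The alkene of the substrate shows a bond order of 1.42 for C2-C1. Within the ring of the cyclopentadiene the calculation returns a bond order of 1.44 for C8-C7, a bond order of 1.40 for C7-C3 and a bond order of 1.47 for C3-C6. The substrate has taken up electron density at the transition state, and the cyclopentadiene has given up electron density at the transition state.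

The distances remain. The product has C1-C8 at 1.57 Å at the product end of the path and C2-C6 measuring 1.57 Å in the path's last minimum. Returning to the saddle point, the computed structure has C1-C8 of length 2.15 Å at the saddle point. The forecast of 2.10 Å for C1-C8 ended up 0.05 Å too short. The other forming bond comes with C2-C6 measuring 2.26 Å in the transition structure. The forecast of 2.45 Å for C2-C6 was 0.19 Å too long. The carbonyl group on the alkene lies away from the diene (exo), and the other approach is not told here.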